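I begin where the forecaster began. It could see the structures, the bonds that change, the level and the medium. It could see no number of the calculation. I look at the same drawing: `CC/[CH:6]=[N+:3](/C)[CH2-:4].Cl[C:7]#[CH:2]>>CC[C@@H:6]1[N:3](C)[CH2:4][CH:2]=[C:7]1Cl`. As drawn, from left to right, this step is a 1,3-dipolar cycloaddition of an azomethine ylide to an alkyne. Partner A is `[CH2-:4]/[N+:3](C)=[CH:6]\CC`, which bears N3, C4 and C6, and partner B is `[CH:2]#[C:7]Cl`, which bears C2 and C7.

I read the atoms one by one. N3 sits between C4 and C6, and it carries the positive formal charge and a methyl group. C4 is a methylene end with the negative formal charge. C6 carries an ethyl group and a hydrogen. In partner B, C7 carries the chlorine and C2 carries a hydrogen. Two bonds form, C6-C7 and C4-C2. The product is a five-membered ring of N3, C4, C2, C7 and C6. C6-N3 drops to a single bond. C7-C2 is drawn triple on the left and double on the right. The chlorine stays on C7, and the ethyl group stays on C6. That much I can read off the drawing.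

Now the forecaster's reasoning, step by step. The forecaster reasoned that the ylide would lack a stabilizing acceptor group. It reasoned that the occupied frontier orbital of partner A would sit high. Chlorine was thought to activate the alkyne only mildly. The forecaster concluded that the barrier should still be small. It expected the new bonds to form unevenly. The forecaster argued that C4 should hold the larger share of negative charge. It guessed that C2 would be the less encumbered alkyne carbon. The forecaster expected C4-C2 to be the more advanced bond. It thought the ethyl group on C6 and the chlorine on C7 would keep C6-C7 behind. The forecaster reasoned that a small barrier and a large energy release would place the transition state early. It expected both new bonds to be still long there.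

I turn to the calculation, and I take the height of the climb. The level is ωB97M-V/def2-TZVP//B3LYP-D3(BJ)/def2-SVP in the gas phase, the energies are given in electronic energy and a barrier is counted from the separated molecules, unless something else is named. The calculation gives a 3.8 kcal/mol barrier at ωB97M-V/def2-TZVP//B3LYP-D3(BJ)/def2-SVP in the gas phase, in electronic energy, above the complex of the two partners. Beside it stands a 2.2 kcal/mol barrier at ωB97X-D/def2-TZVP//B3LYP-D3(BJ)/def2-SVP in the gas phase, in electronic energy, above the separated molecules. The barrier I am after is a 0.7 kcal/mol barrier at ωB97M-V/def2-TZVP//B3LYP-D3(BJ)/def2-SVP in the gas phase, in electronic energy, above the separated molecules. The blind forecast of 9.0 kcal/mol for the barrier in electronic energy above the separated molecules at ωB97M-V/def2-TZVP//B3LYP-D3(BJ)/def2-SVP in the gas phase was 8.3 kcal/mol too high.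

What waits at the other end of the step? The step ends at a reaction energy of -94.9 kcal/mol at ωB97M-V/def2-TZVP//B3LYP-D3(BJ)/def2-SVP in the gas phase, in electronic energy, between the separate, relaxed molecules of the two sides.

Next I ask what the change of shape costs. The electronic distortion energy of partner B at B3LYP-D3(BJ)/def2-SVP in the gas phase, 6.2 kcal/mol, is larger than that of partner A, 4.3 kcal/mol. Against it stands an electronic interaction energy of -12.7 kcal/mol between the two distorted partners at the transition state at B3LYP-D3(BJ)/def2-SVP in the gas phase.

Now the saddle point itself. It carries a single imaginary frequency of 244i cm-1. The path has a single stage. Of the stretching of the two forming bonds in the imaginary mode, C6-C7 makes up 65%.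

I take the new bonds one at a time. The optimised structure has C6-C7 measuring 2.52 Å at the transition state. The forecast of 2.40 Å for C6-C7 was 0.12 Å too short, which counts as a hit. For the closed ring I note C6-C7 measuring 1.51 Å at the product end of the path.

On to the second bond. The saddle point shows C4-C2 measuring 2.72 Å at the transition state. The forecast of 2.15 Å for C4-C2 was 0.57 Å too short. The closed ring gives C4-C2 measuring 1.50 Å at the product end of the path. Set side by side, C4-C2 at the transition state, 2.72 Å, is longer than C6-C7, 2.52 Å. By these lengths, the forecast that C4-C2 would be the more advanced bond does not hold.

I want a second measure of the same bonds. For this, bond orders are Wiberg bond orders in the IAO basis and charges are IAO charges, at B3LYP-D3(BJ)/def2-SVP. At the saddle point I read a bond order of 1.35 for C6-N3 at the transition state, a bond order of 1.35 for C4-N3 and a bond order of 2.65 for C7-C2. The two new bonds come next: the bond order of C6-C7 at the transition state, 0.16, and that of C4-C2, 0.16, are about the same. How far along are they? C6-C7 stands at 15% of its change in bond order at the transition state, and C4-C2 stands at 13% of its change in bond order. At the transition state, C6-C7 and C4-C2 are about equally far along. The two forming bonds have made 14% of their change in bond order on average at the transition state. The blind forecast that the transition state would be early holds: the saddle point is early.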